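What the forecaster could see was limited to the structures, the bonds that change, the level, the medium and the question asked. Hidden from it were every energy, bond length, bond order and charge of the calculation. The reaction as drawn is `C[C:6](C)=[NH:7].O=[CH2:1]>>C[CH:6](C)[NH:7][CH:1]=O`. Partner A is `[CH2:1]=O`, which bears C1 and H1, and partner B is `C[C:6](C)=[NH:7]`, which bears C6 and N7. In the first of these, C1 carries a double bond to oxygen and two hydrogens, one of them H1. In the second, C6 carries two methyl groups and a double bond to N7, and N7 bears one hydrogen. Read from the drawing, C6-H1 forms, N7-C1 forms and C1-H1 breaks, while C6-N7 drops to a single bond. The reacting atoms C1, H1, C6 and N7 form a ring of four atoms at the transition state.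

The forecaster pictured H1 bridging C1 and C6 in this ring, with the new bond from N7 to C1 only partly made. It reasoned that the hydrogen would travel as a hydride-like unit toward a weakly electrophilic carbon. The forecaster expected the two methyl groups on C6 to make that carbon less eager to take the hydrogen. N7 should give some help to the new bond to C1, in the forecaster's view. The forecaster concluded that the barrier should stand above those of ordinary nucleophilic additions. It expected the breaking C1-H1 bond to be stretched but still present. It expected the forming N7-C1 bond to lie between a van der Waals contact and a single bond. The forecaster reasoned that two sigma bonds replacing a pi bond and the C1-H1 sigma bond should make the step strongly exothermic. It concluded that the transition state should be central, midway along the path and not late.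

The calculation opens with the overall form of the path: the path runs in one stage. One convention applies to the energies that come next: barriers are counted from the complex of the two partners; unless something else is named they are given in electronic energy, in the gas phase, at M06-2X/def2-TZVP//B3LYP-D3(BJ)/def2-SVP. The frontier orbitals of the two partners are a natural place to begin. The calculation places the HOMO of partner B at -6.9 eV at B3LYP-D3(BJ)/def2-SVP and the LUMO of partner A at -1.3 eV at B3LYP-D3(BJ)/def2-SVP. Their counterparts are the HOMO of partner A at -7.4 eV at B3LYP-D3(BJ)/def2-SVP and the LUMO of partner B at 0.2 eV at B3LYP-D3(BJ)/def2-SVP. The gap from the HOMO of partner A to the LUMO of partner B at B3LYP-D3(BJ)/def2-SVP, 7.6 eV, is larger than the gap from the HOMO of partner B to the LUMO of partner A at B3LYP-D3(BJ)/def2-SVP, 5.6 eV.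

The next matter is how the cost of reaching the four-membered ring divides between the two molecules. The 24.4 kcal/mol of electronic energy to distort partner A, the 13.1 kcal/mol of electronic energy to distort partner B and the electronic interaction energy of 2.3 kcal/mol between them add up to the barrier of 39.8 kcal/mol in electronic energy above the separated molecules at B3LYP-D3(BJ)/def2-SVP in the gas phase. The electronic distortion energy of partner A at B3LYP-D3(BJ)/def2-SVP in the gas phase, 24.4 kcal/mol, is larger than that of partner B, 13.1 kcal/mol.

How high is the climb from the starting complex of the step? The calculation gives a 47.5 kcal/mol barrier in electronic energy above the complex of the two partners at M06-2X/def2-TZVP//B3LYP-D3(BJ)/def2-SVP in the gas phase. The blind forecast of 38.0 kcal/mol for the barrier in electronic energy above the complex of the two partners at M06-2X/def2-TZVP//B3LYP-D3(BJ)/def2-SVP in the gas phase was 9.5 kcal/mol too low.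

With the energy in place, the discussion can turn to the geometry of the ring, one bond at a time. For the new bond between nitrogen and carbon, the optimised structures have N7-C1 at 1.36 Å at the product end of the path and N7-C1 at 1.70 Å at the transition state. The forecast of 1.70 Å for N7-C1 was exactly right, which counts as a hit. The bond that H1 abandons starts from C1-H1 at 1.12 Å at the reactant end of the path and stands at C1-H1 at 1.26 Å at the transition state. The forecast of 1.35 Å for C1-H1 was 0.09 Å too long, which counts as a hit. The remaining bond in the ring, the one that H1 makes to C6, appears with C6-H1 at 1.61 Å and C6-H1 at 1.10 Å at the product end of the path.

Lengths alone leave open how much of each bond exists, and bond orders address that question. Here, the bond orders are of Wiberg's kind, in the IAO basis and the charges are IAO charges, at B3LYP-D3(BJ)/def2-SVP. The calculation assigns a bond order of 0.62 for N7-C1 at the transition state, a bond order of 0.60 for C1-H1 and a bond order of 0.24 for C6-H1. The old double bond appears with a bond order of 1.19 for C6-N7. Between the two molecules, partner A has taken up 0.11 e of charge at the transition state, and correspondingly partner B has given up 0.11 e of charge at the transition state.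

The same bond orders can also be expressed as progress along the path. N7-C1 stands at 50% of its change in bond order at the transition state; likewise C1-H1 stands at 35% of its change in bond order, and C6-H1 stands at 25% of its change in bond order. At the transition state, N7-C1 is further along than C6-H1. The calculation assigns a synchronicity of 0.82 at the transition state. The three forming and breaking bonds have made 37% of their change in bond order on average at the transition state. The blind forecast that the transition state would be central does not hold: this is an early transition state.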